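`C/[N+:4]([CH2-:8])=[CH:3]\C#N.C[C:6](C=O)=[CH2:7]`

Let me start with the bonds. C3-C7 forms. C8-C6 forms. Those are the new bonds, and each joins one molecule to the other. One reactant is `C/[N+:4]([CH2-:8])=[CH:3]\C#N`. In it N4 carries the positive charge and a methyl group, C8 is the methylene end with the negative charge, and C3 bears the cyano group. The other reactant is `C[C:6](C=O)=[CH2:7]`. There C7 is the methylene end of the alkene, and C6 holds a methyl group and the aldehyde group. I follow the atoms round: N4, C8, C6, C7, C3, and back to N4. So a ring closes. C7-C6 drops to a single bond, and so does N4-C3. The product is `CN1C[C@](C)(C=O)C[C@@H]1C#N`, a five-membered ring with one nitrogen in it. The calculation describes the transition state as endo, with the aldehyde carbonyl group s-cis to the reacting C7-C6 double bond. I take those words as given and move on.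

Now the questions. How high is the barrier? From where is it counted? What does each level make of the same geometries? What does a solvent model do to the number?

An energy needs a convention, and I fix it now: the level is ωB97M-V/def2-TZVP//B3LYP-D3(BJ)/def2-SVP in the gas phase and the energies are given in electronic energy, unless something else is named; a barrier is counted from the separated molecules. With that settled, the saddle point comes out with a barrier of -2.5 kcal/mol in electronic energy above the separated molecules at ωB97M-V/def2-TZVP//B3LYP-D3(BJ)/def2-SVP in the gas phase. The sign is negative. I note it and go on to the zero.

Is there a second starting point for the count? There is one, and from it the calculation finds a barrier of 1.6 kcal/mol in electronic energy above the complex of the two partners at ωB97M-V/def2-TZVP//B3LYP-D3(BJ)/def2-SVP in the gas phase. Same saddle point, another zero, another number. How far apart do the two zeros lie? Here, counted from the complex of the two partners the barrier in electronic energy at B3LYP-D3(BJ)/def2-SVP in the gas phase is 7.6 kcal/mol higher than counted from the separated molecules. Keep basis-set superposition in mind: with a double-zeta basis, partners that sit close use each other's basis functions, so the complex and the saddle point both come out a few kcal/mol too low relative to the separated molecules.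

Next, the level of theory. I keep the geometries and change only the method. Side by side, the barrier in electronic energy above the separated molecules in the gas phase, always with the saddle point and the minima on both sides as optimised at B3LYP-D3(BJ)/def2-SVP, comes to -6.5 kcal/mol at B3LYP-D3(BJ)/def2-SVP, 2.6 kcal/mol at B3LYP/6-31G(d), -3.2 kcal/mol at ωB97X-D/6-311+G(d,p) and -2.5 kcal/mol at ωB97M-V/def2-TZVP. Four numbers for one saddle point. I want the shifts stated as well. For one of them, in electronic energy in the gas phase, the change from B3LYP-D3(BJ)/def2-SVP to B3LYP/6-31G(d)//B3LYP-D3(BJ)/def2-SVP raises the barrier, counted from the separated molecules, by 9.1 kcal/mol. For another, in electronic energy in the gas phase, the change from B3LYP-D3(BJ)/def2-SVP to ωB97X-D/6-311+G(d,p)//B3LYP-D3(BJ)/def2-SVP raises the barrier, counted from the separated molecules, by 3.3 kcal/mol. I pass no judgement among them.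

The surroundings come at the end. I have two solvents, each in two continuum models. I go through them one by one. To begin, going from the gas phase to a conductor-like polarizable continuum model of toluene at B3LYP-D3(BJ)/def2-SVP, in electronic energy, raises the barrier, counted from the separated molecules, by 1.1 kcal/mol. Next, going from the gas phase to the SMD (solvation model based on density) continuum model of toluene at B3LYP-D3(BJ)/def2-SVP, in electronic energy, raises the barrier, counted from the separated molecules, by 1.6 kcal/mol. Then the second solvent. Here, going from the gas phase to a conductor-like polarizable continuum model of acetonitrile at B3LYP-D3(BJ)/def2-SVP, in electronic energy, raises the barrier, counted from the separated molecules, by 2.0 kcal/mol. And finally, going from the gas phase to the SMD (solvation model based on density) continuum model of acetonitrile at B3LYP-D3(BJ)/def2-SVP, in electronic energy, raises the barrier, counted from the separated molecules, by 2.0 kcal/mol.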